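The bonds to be made and broken can be read from this reaction: `C1CCN([C@@H:3]([CH2:1][CH:7]=[CH2:5])[CH:4]=[CH2:6])C1>>C1CCN(/[CH:3]=[CH:4]/[CH2:6][CH2:5][CH:7]=[CH2:1])C1`. The step drawn here, read from left to right, is a Cope rearrangement.

C5-C6 forms and C1-C3 breaks. The four remaining changes lie along the chain between these two bonds. C5-C7 drops to a single bond, and C4-C6 drops to a single bond. C7-C1 rises to a double bond, and C3-C4 rises to a double bond.

The reactant is a tertiary amine carrying an open-chain diene. Its six chain carbons run in the order C5, C7, C1, C3, C4, C6, with a double bond at each end of the chain. C5 and C6 are the terminal methylene carbons, and C7 and C4 are the inner alkene carbons, each with one hydrogen. C1 is a methylene carbon linking C7 to C3. C3 is the branch point of the molecule and a stereocentre as drawn: it bears one hydrogen, C1, C4 and the nitrogen. That nitrogen belongs to a pyrrolidine, a five-membered ring of the nitrogen and four methylene carbons, and it is the one substituent on the chain.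

At the saddle point, C1, C3, C4, C6, C5 and C7 form a ring of six atoms, a chair.

The product has the new C5-C6 link between two methylene carbons. C3 now bears the nitrogen and one hydrogen on a trans double bond to C4, and C1 is a terminal methylene carbon doubly bonded to C7.

Counted from the reactant at its lowest located minimum: electronic energies, gas phase, geometries from B3LYP-D3(BJ)/def2-SVP throughout. At B3LYP/def2-SVP this step's barrier is 28.7 kcal/mol, at B3LYP-D3(BJ)/def2-SVP 26.7 kcal/mol: a move by -2.0 kcal/mol. The class's own record, 506 steps computed alike: a median move of -2.6 kcal/mol, eight of ten from -5.0 kcal/mol to -1.6 kcal/mol: this step lies inside that span. In eight of ten or more of these steps the class's median, added to the barrier at B3LYP/def2-SVP, gave the barrier at B3LYP-D3(BJ)/def2-SVP to within 2.4 kcal/mol: on a next step of the class computed alike allow for that much. Held against this step: the sum, 26.1 kcal/mol, lies 0.6 kcal/mol from the barrier at B3LYP-D3(BJ)/def2-SVP, 26.7 kcal/mol: inside the allowance. On the same geometries the more reliable ωB97M-V/def2-TZVP gives this step a barrier of 36.3 kcal/mol.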